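Note to self: start from the groups on the reacting atoms, all of them readable from the drawing `Fc1ccc([C:4]#[N+:2][CH2-:7])cc1.COC[C:5]#[N:1]>>COC[C:5]1=[N:1][CH2:7][N:2]=[C:4]1c1ccc(F)cc1`. The step drawn here, read from left to right, is a 1,3-dipolar cycloaddition of a nitrile ylide to a cyano group. In the ylide, C4 carries a phenyl ring with fluorine para to it and a triple bond to N2. N2 has the formal positive charge, and C7 is a methylene end with the formal negative charge. The other molecule is methoxyacetonitrile. C5 is its cyano carbon, attached to a methylene that carries the methoxy oxygen, and N1 is the terminal cyano nitrogen, with no further substituent. C7 bears two hydrogens, and C4, C5 and N1 bear none.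

Two bonds form. C4-C5 joins the aryl-bearing carbon of the ylide to the cyano carbon, and C7-N1 joins the methylene end to the cyano nitrogen. The C5-N1 bond, triple in the nitrile, is drawn double in the product, and so is the C4-N2 bond, triple in the ylide.

The product contains a five-membered ring of three carbons and two nitrogens. Its new ring order is C4, C5, N1, C7, N2. C4 now bears the fluorophenyl ring as its one substituent outside the ring, and C5 bears the methoxymethyl group. C7 is a ring methylene flanked by N1 and N2, and all ring atoms are formally uncharged.

Barriers from the separated molecules, in electronic energy, in the gas phase, on geometries optimised at B3LYP-D3(BJ)/def2-SVP. 2.3 kcal/mol at B3LYP-D3(BJ)/def2-SVP, 5.3 kcal/mol at ωB97M-V/def2-TZVP: this step's barrier moves by +3.0 kcal/mol between the two. The moves of 34 steps computed alike in its class have the median +2.5 kcal/mol; eight of ten are found in the span from +1.9 kcal/mol to +3.0 kcal/mol: this step lies at the upper edge of that span. For a next step computed alike, put the ωB97M-V/def2-TZVP barrier at the B3LYP-D3(BJ)/def2-SVP barrier plus the class's median, allowance 0.6 kcal/mol: it held in eight of ten or more of these steps. This step's own barriers, 2.3 kcal/mol at B3LYP-D3(BJ)/def2-SVP and 5.3 kcal/mol at ωB97M-V/def2-TZVP, differ by 3.0 kcal/mol; after the median is added the sum, 4.8 kcal/mol, stands 0.5 kcal/mol away, within the allowance. This step is itself among the 34 steps counted.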